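Look at the reaction on the board with me: `C[C:3](C)(C)[B:2]1OCCO1.C[C:5](=[O:6])[OH:1]>>C[CH:3](C)C.C[C:5]([O:6][B:2]1OCCO1)=[O:1]`. Boron, B2, sits in a five-membered ring between two oxygens and carries one carbon group through C3. Its partner is the acid `C[C:5](=[O:6])[OH:1]`, with H1 on O1 and the carbonyl oxygen O6 on C5. What has to happen? You can read it off the drawing: B2-O6 forms, C3-H1 forms, B2-C3 breaks and H1-O1 breaks. The reacting atoms form a ring of six atoms at the transition state.

What do we change? Only the group on B2: the tert-butyl group of `C[C:3](C)(C)[B:2]1OCCO1` is swapped for the 3-chlorophenyl group of `Clc1ccc[c:3]([B:2]2OCCO2)c1`. Where does that sit? Right on a reacting atom. C3 is the carbon of the group that is bound to boron. In the tert-butyl member it is a saturated carbon with three methyl groups; in the 3-chlorophenyl member it is a ring carbon, with the chlorine meta to it.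

From the structures alone, what would you say? The forecaster reasoned that the aryl carbon would offer a pi system to the incoming proton. The forecaster argued that an aryl carbon would also hold a transient negative polarization comfortably. The forecaster thought that the tertiary carbon would have no pi system to help and would bear such charge poorly. It expected the aryl case to have the lower barrier and guessed a size for the gap as well.

Now the energies. What follows is electronic energy at ωB97M-V/def2-TZVP on geometries from B3LYP-D3(BJ)/def2-SVP in the gas phase wherever nothing else is named, with each barrier counted from the complex of the two partners. The blind forecast that the 3-chlorophenyl member would have the lower barrier holds: the barrier in electronic energy above the complex of the two partners at ωB97M-V/def2-TZVP//B3LYP-D3(BJ)/def2-SVP in the gas phase for the tert-butyl member, 41.2 kcal/mol, is higher than that for the 3-chlorophenyl member, 29.7 kcal/mol. On the size of the difference, the blind forecast of 9.0 kcal/mol for the gap by which the 3-chlorophenyl member would lie below the other, both barriers taken in electronic energy above the complex of the two partners at ωB97M-V/def2-TZVP//B3LYP-D3(BJ)/def2-SVP in the gas phase, came out 2.5 kcal/mol too small. How far apart do the two barriers stand? The barrier in electronic energy above the complex of the two partners at ωB97M-V/def2-TZVP//B3LYP-D3(BJ)/def2-SVP in the gas phase of the tert-butyl member lies 11.5 kcal/mol above that of the 3-chlorophenyl member.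

Now go to the two transition states. By bond order is meant the Wiberg bond order in the IAO basis, by charge the IAO charge, at B3LYP-D3(BJ)/def2-SVP. The group stands on C3. The next bond to ask about is C3-H1. The calculation finds that the share of its change in bond order that C3-H1 has made at the transition state of the tert-butyl member, 32%, is smaller than that at the transition state of the 3-chlorophenyl member, 43%. H1 arrives from O1, and the share of its change in bond order that H1-O1 has made at the transition state of the tert-butyl member, 45%, is smaller than that at the transition state of the 3-chlorophenyl member, 56%. What about the two bonds at boron? The two members are about the same in the share of its change in bond order that B2-O6 has made, the share of its change in bond order that B2-C3 has made, the charge on O1 and the charge on O6, all at the transition state.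

Now look inside one member at a time. At the transition state of the tert-butyl member, C3-H1 is less advanced than B2-O6, and at the transition state of the tert-butyl member, B2-C3 is less advanced than B2-O6. H1-O1 and B2-C3 are about equally far along at the transition state of the tert-butyl member. And the 3-chlorophenyl member? At the transition state of the 3-chlorophenyl member, C3-H1 is less advanced than B2-O6, and B2-O6 is further along than B2-C3 at the transition state of the 3-chlorophenyl member. Where on the path do these structures stand? The transition state is central in both members. And where does the step end? The reaction energy in electronic energy between the minima at the two ends of the path at ωB97M-V/def2-TZVP//B3LYP-D3(BJ)/def2-SVP in the gas phase for the 3-chlorophenyl member, -14.8 kcal/mol, and that for the tert-butyl member, -14.2 kcal/mol, are about the same.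

Charges come next. On B2 and H1 the tert-butyl member shows a charge of 0.48 e on B2 at the transition state of the tert-butyl member and a charge of 0.32 e on H1. The 3-chlorophenyl member shows a charge of 0.50 e on B2 at the transition state of the 3-chlorophenyl member and a charge of 0.30 e on H1. That leaves C3 itself: the charge on C3 at the transition state of the tert-butyl member, -0.12 e, is more positive than that at the transition state of the 3-chlorophenyl member, -0.22 e. Does the barrier go along with the charge on C3 in this pair? In this pair the lower barrier in electronic energy above the complex of the two partners at ωB97M-V/def2-TZVP//B3LYP-D3(BJ)/def2-SVP in the gas phase goes with the more negative charge on C3 at the transition state.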